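`[Rh+2:6]<-1<-2<-3<-4(<-[n:5]5c(-c6cccc([cH:3]6)F)ccc(c5)C(Nc5ccc6cccnc6c5)=O)(<-[c-]5([c]1([c]2([c]4([c]35C)C)C)C)C)[O:2]C(C)=[O:4]`

Your organic partner is a fluorophenyl pyridine, held on Rh6 through the pyridine nitrogen N5, and its pyridine ring also carries an amide that leads out to a quinoline. Look at the step: `[Rh+2:6]<-1<-2<-3<-4(<-[n:5]5c(-c6cccc([cH:3]6)F)ccc(c5)C(Nc5ccc6cccnc6c5)=O)(<-[c-]5([c]1([c]2([c]4([c]35C)C)C)C)C)[O:2]C(C)=[O:4]>>[Rh+2:6]<-1<-2<-3<-45(<-[O:2]=C(C)[OH:4])(<-[c]6(C)[c]1(C)[c-]2([c]3([c]46C)C)C)<-[n:5]1c(ccc(c1)C(Nc1ccc2cccnc2c1)=O)-c1[c:3]5c(ccc1)F`

What happens here is a carbon-hydrogen cleavage at rhodium in which a bound carboxylate takes the hydrogen. In the drawing Rh6-C3 and H3-O4 form while C3-H3 breaks. A neural network potential named OrbMol v2 yielded both energies and geometries. What sits on the metal? The ligands on Rh6 at the start include pentamethylcyclopentadienyl and acetate. Acetate holds Rh6 through O2 alone, leaving O4 free. At the start C3 touches Rh6, a contact that is not drawn. On the aryl ring, C3 lies between the carbon joined to the pyridine and the carbon bearing fluorine. This is one step of the cycle, from a complex taken as formed. Opening the carboxylate chelate comes before this step and is not in the barrier.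

The forecaster saw the kind of step, the drawing and a short note on the start, and no number. The start looked pre-organised to the forecaster, with N5 on the metal, O4 near H3 and C3 leaning against Rh6, and most of the cost of reaching the metal already paid, which left a short proton shift and a small barrier. The fluorine beside C3 was judged to make H3 more acidic and to strengthen the forming metal-carbon bond while adding little bulk, and the electron-poor pyridine was thought to help a little by making the metal more electrophilic, with the remote quinoline amide as a spectator. The electron-rich ring on the metal seemed to offset this slightly, though the forecaster reasoned that it would stabilise the metal-aryl product. The forecaster pictured a metallacycle holding neutral acetic acid through O2 and called the step modestly downhill, the gain limited by how weakly that acid stays on the metal. At the top of the barrier, the forecaster expected the metal-carbon bond to be almost formed and C3-H3 clearly stretched, with the proton roughly midway to O4 but still nearer carbon.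

Now turn to the calculation. OrbMol v2 was fitted to ωB97M-V/def2-TZVPD; a small network taught at this level on like steps corrected its electronic energies. The system holds a single positive charge overall, and the counterion was left out. Zero-point energy is not part of the electronic energies, while a hydrogen moves in this step. Barriers count from the first minimum, in gas-phase electronic energy. The calculation shows a 5.1 kcal/mol barrier. The path was traced from one initial conformer. On the barrier the forecaster gave 6.5 kcal/mol, which is 1.4 kcal/mol too high. The end lies 11.3 kcal/mol below the start, and that leaves 16.4 kcal/mol for the reverse step. The guess for end minus start, -5.0 kcal/mol, came out 6.3 kcal/mol too high.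

How far does the aryl carbon travel toward the metal? Rh6-C3 is 2.57 Å in the starting form, 2.24 Å at the top of the barrier and 2.04 Å in the final form. The forecast of 2.17 Å for Rh6-C3 at the transition state ended up 0.07 Å too short. And what of the hydrogen on its way across? C3-H3 is 1.10 Å in the starting form and 1.31 Å at the top of the barrier. The guess for C3-H3 in the transition state, 1.33 Å, came out 0.02 Å too long. At the top of the barrier H3-O4 is 1.34 Å, in the final form 0.98 Å, and the angle C3-H3-O4 is 167° at the top of the barrier. In the final form, acetic acid sits on Rh6 through O2, and a metallacycle runs through Rh6, N5, the two carbons joining the rings and C3. What happens to the atoms that stay on the metal? Rh6-O2 runs from 2.05 Å through 2.10 Å at the top of the barrier to 2.18 Å, and Rh6-N5 moves from 2.11 Å through 2.09 Å at the top of the barrier to 2.10 Å. The angle O2-Rh6-C3 is 100° at the top of the barrier, while the angle N5-Rh6-C3 runs from 76° at the top of the barrier to 78° in the final form.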